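In `c1ccc(CC[CH2:1][N+:9]#[C-:6])cc1>>c1ccc(CC[CH2:1][C:6]#[N:9])cc1`, the bond C1-C6 has to be made and the bond C1-N9 has to be broken.

The step drawn here, read from left to right, is a rearrangement of an isocyanide to a nitrile.

What is the starting molecule? It is an isocyanide. A benzene ring of six carbons carries a single chain of three methylene carbons, and the isocyano group stands at the open end of that chain. The chain carbon that bears this group is C1, a methylene end.

What sits at the reacting atoms? C1 has four neighbours as drawn: two hydrogens, the next methylene carbon of the chain, and N9. N9 has two neighbours, C1 and C6, and carries a formal positive charge. C6 is terminal: its one neighbour is N9, it bears no hydrogen, and it carries a formal negative charge. A triple bond joins N9 and C6. The two formal charges belong to adjacent atoms, and the molecule as a whole is neutral.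

Which parts of the molecule stand outside the change? The benzene ring and the other two methylene carbons carry no labels, and none of their bonds is among those that change. The two hydrogens on C1 stay on C1. Reactant and product contain the same atoms, so the two are isomers.

What is new in the product? The new bond is C1-C6, and the product is a nitrile with its cyano group on C1. C6 now bears C1 and N9, and N9 is the terminal atom, with C6 as its one neighbour. The drawn formal charges are gone. A triple bond joins C6 and N9.

In this class one molecule passes through the saddle point; level, geometries and harmonic frequencies: B3LYP-D3(BJ)/def2-SVP, gas phase; both barriers count from the reactant at its lowest located minimum.

Vibrations keep half a quantum each even at absolute zero: the zero-point energy; its change on the way to the saddle point goes into the barrier.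

This reaction's barrier: 43.3 kcal/mol in electronic energy, 41.4 kcal/mol with zero-point energy; the correction is -1.9 kcal/mol.

192 reactions counted for the class: a median correction of -1.6 kcal/mol, four in five between -1.8 kcal/mol and -1.6 kcal/mol.

Taking 1.6 kcal/mol off the electronic barrier of each of these reactions gave the one with zero-point energy to within 0.2 kcal/mol in at least four cases in five: the margin to keep.

Here: 41.7 kcal/mol with the median correction, 41.4 kcal/mol by the calculation: 0.3 kcal/mol apart, outside the margin.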